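Which bonds have to be made and broken in `COc1cccc(/[N:4]=[C:2](\C)[O:8][C:6](C)=O)c1>>COc1cccc([N:4]([C:2](C)=[O:8])[C:6](C)=O)c1`? As drawn, from left to right, this step is a Mumm rearrangement. You make N4-C6 and you break O8-C6, one new bond and one lost bond. What is the molecule on the left? It is a benzene ring with a methoxy group and, in the meta position to that group, N4. N4 is joined to C2 by a double bond. C2 bears a methyl group and O8, and O8 links C2 to C6, the carbonyl carbon of an acetyl group. You can read that stretch as an acetyl group bound to oxygen: C6 has its own methyl group and its own carbonyl oxygen, and its single bond to O8 is the one that is lost. And the molecule on the right? It is an imide, with the aryl ring on N4 and two acetyl groups on that same nitrogen, C2 in one of them and C6 in the other. Here N4 has three bonds to carbon, all of them single. What happens to the bonds at C2? C2-O8 rises to a double bond, and O8 is now the carbonyl oxygen of the acetyl group around C2, while C2-N4 drops to a single bond. Count the atoms on both sides and you find the same ones, and the two molecules are isomers. A reaction energy here is the product side's energy less the reactant side's, taken between the reactant and the product, each at its lowest located minimum; throughout this class one molecule becomes another; the geometries, the harmonic frequencies and the energies all come from one level, B3LYP-D3(BJ)/def2-SVP in the gas phase. This step has an electronic reaction energy of -14.4 kcal/mol; with zero-point energy it stands at -13.8 kcal/mol: a correction of +0.6 kcal/mol. Zero-point energy is what vibrations hold even at absolute zero; as many molecules leave as entered, and what changes is how stiff the vibrations are. Whatever the class, over 14,077 computed steps in which one molecule becomes another, the largest with 26 non-hydrogen atoms, 0.0 kcal/mol is the median correction, and from -0.9 kcal/mol to +1.8 kcal/mol lie four in five; for a step whose class is not counted, that gives: the electronic reaction energy as it stands, margin 1.8 kcal/mol. Among 147 counted steps of this class the median correction is +0.9 kcal/mol; +0.4 kcal/mol to +1.1 kcal/mol holds four in five; this step lies inside that range. To estimate the reaction energy with zero-point energy of a further step of this class, add 0.9 kcal/mol to its electronic reaction energy and allow 0.5 kcal/mol, as far as that range reaches from the median; the margins told here describe the correction's spread, not the reaction energy's accuracy. Here the rule by the count of molecules leaves -14.4 kcal/mol as it stands, and the calculation gives -13.8 kcal/mol: a gap of 0.6 kcal/mol, inside that rule's margin of 1.8 kcal/mol. By the class's median, -14.4 kcal/mol plus 0.9 kcal/mol, the estimate for this step is -13.5 kcal/mol: a gap of 0.3 kcal/mol to the computed -13.8 kcal/mol, inside the class's margin of 0.5 kcal/mol; the nearer estimate is the class's.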